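`C[C@H:1]([OH:5])[C@H:7](C)O`

The discussion begins at the reactant end of the path, with a vicinal diol. C1 carries a methyl group, a hydrogen and the hydroxyl oxygen O5; its neighbour C7 carries a methyl group, a second hydroxyl group and the hydrogen H7. The reaction as drawn is `C[C@H:1]([OH:5])[C@H:7](C)O>>C[CH2:1][C:7](C)(O)[OH:5]`. Read side against side, H7 and O5 trade places: H7 ends on C1, O5 ends on C7, and the four-carbon chain stays intact. In terms of bonds, C7-H7 breaks, C1-O5 breaks, C1-H7 forms and C7-O5 forms. Both hydroxyl groups then sit on C7, and C1 is a methylene carbon. C1 and C7 are stereocentres in the reactant as drawn; the product as drawn has none. Neither side carries a formal charge, and the atoms are the same on both sides, so the reaction is an isomerisation.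

The structures leave open how this exchange runs, so the discussion follows the path from the reactant end toward the product end and asks at each place what the calculation settles. As to conventions, barriers are counted from the minimum at the reactant end of the path; unless something else is named they are given in electronic energy, in the gas phase, at B3LYP-D3(BJ)/def2-SVP. In the same way, bond orders are Wiberg bond orders in the IAO basis and charges are IAO charges.

The atoms to watch along the path are H7 and O5, each with its distance to C1 and to C7. 4% into the stretch of the path in which the bonds change, the electronic energy at B3LYP-D3(BJ)/def2-SVP in the gas phase stands at 41.6 kcal/mol above the minimum at the reactant end of the path; C1-H7 is 1.90 Å long (bond order 0.02), C7-O5 is 2.39 Å long (0.02), C7-H7 is 1.14 Å long (0.87), C1-O5 is 1.82 Å long (0.80). Where on the path does the transition state lie? The transition state lies at 37% of the stretch of the path in which the bonds change. At the transition state the reacting atoms form a ring of four atoms. The bonds to read there are C1-H7, C7-O5, C7-H7 and C1-O5. 37% into the stretch of the path in which the bonds change, the electronic energy at B3LYP-D3(BJ)/def2-SVP in the gas phase stands at 96.5 kcal/mol above the minimum at the reactant end of the path; C1-H7 is 1.52 Å long (bond order 0.40), C7-O5 is 2.24 Å long (0.17), C7-H7 is 1.66 Å long (0.28), C1-O5 is 2.04 Å long (0.29). The point at 37% of that stretch is not the path's end: its energy stands 104.9 kcal/mol above the minimum at the product end of the path. The step has a -8.4 kcal/mol reaction energy in electronic energy between the minima at the two ends of the path at B3LYP-D3(BJ)/def2-SVP in the gas phase.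

How high is the barrier of this step? The step faces a barrier in electronic energy above the minimum at the reactant end of the path at B3LYP-D3(BJ)/def2-SVP in the gas phase that comes to 96.5 kcal/mol. Beside it stands a barrier in electronic energy above the minimum at the reactant end of the path at ωB97M-V/def2-TZVP//B3LYP-D3(BJ)/def2-SVP in the gas phase that comes to 97.2 kcal/mol.

How far have the bonds come at the transition state? Judged by how far the bond changes have come at the transition state, 50% on average (under 40% early, over 60% late), the transition state is central; the per cent of the stretch says where it lies on the way, which is another measure. Of the two breaking bonds C1-O5 and C7-H7, which has come further there? At the transition state, C1-O5 and C7-H7 are about equally far along. Do the bonds change together or one after the other? Along the path C7-O5 lags behind C7-H7, and along the path C7-O5 lags behind C1-O5. The path has a single stage.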